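I take the drawing first: `CC(=O)O[C:9]1=[C:7](C)[CH2:3]S[CH2:8]1>>CC(=O)O[c:9]1[c:7](C)[cH:3]s[cH:8]1.[H][H]`. The forecaster pictured one event on seeing it: both carbons beside the sulfur would give up a hydrogen at once. The step drawn here, read from left to right, is a loss of dihydrogen from a five-membered ring (a 1,4-elimination across the ring).

I read the ring atom by atom. Five atoms make it: C9, C7, C3, the sulfur and C8. C3 and C8 are both bonded to the sulfur, and each carries a hydrogen that leaves. C7 bears the methyl group. C9 bears the oxygen of the ester group. Two bonds break, H3-C3 and C8-H8. One forms, H3-H8. In the drawing C7-C9 drops to a single bond, while C3-C7 and C9-C8 each rise to a double bond. That settles the bookkeeping.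

Now the height of the climb, as the forecaster saw it. The forecaster reasoned that the transition state must stretch two carbon-hydrogen bonds while the new bond would be only partly made. It reasoned that the ring should have to flatten as well. The forecaster argued that sulfur should lower the barrier somewhat because the ring would already be nearly planar and the carbons beside it easier to deprotonate in character.

Then the lengths. The forecaster judged the methyl group and the ester oxygen to be small perturbations. It reasoned that the oxygen would donate electron density into the ring and would loosen the hydrogen on C8 slightly more than the methyl group would loosen the one on C3. So C8-H8 should be marginally longer than H3-C3 at the transition state. The forecaster expected a nearly synchronous transition state in the middle of the path.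

I turn to the calculation now. The level is ωB97M-V/def2-TZVP//B3LYP-D3(BJ)/def2-SVP in the gas phase, the energies are given in electronic energy and a barrier is counted from the reactant at its lowest located minimum, unless something else is named. I fix the two ends of the step first. The two sides come out with an 18.1 kcal/mol reaction energy at ωB97M-V/def2-TZVP//B3LYP-D3(BJ)/def2-SVP in the gas phase, in electronic energy, between the separate, relaxed molecules of the two sides.

Next I want the height. Level after level on the same structures (the saddle point and the minima on both sides, from B3LYP-D3(BJ)/def2-SVP), the barrier in electronic energy above the reactant at its lowest located minimum in the gas phase reads 61.8 kcal/mol at B3LYP-D3(BJ)/def2-SVP, 62.5 kcal/mol at B3LYP-D3(BJ)/def2-TZVP, 68.1 kcal/mol at M06-2X/6-311+G(d,p), 67.4 kcal/mol at ωB97X-D/def2-SVP and 65.8 kcal/mol at ωB97M-V/def2-TZVP. The blind forecast of 44.0 kcal/mol for the barrier in electronic energy above the reactant at its lowest located minimum at ωB97M-V/def2-TZVP//B3LYP-D3(BJ)/def2-SVP in the gas phase came out 21.8 kcal/mol too low.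

I go to the two bonds that break. The path opens with H3-C3 measuring 1.10 Å at the reactant end of the path and C8-H8 measuring 1.10 Å. The transition state comes next, with H3-C3 measuring 1.54 Å at the transition state. The forecast of 1.45 Å for H3-C3 came out 0.09 Å too short, which counts as a hit. On the other side of the sulfur the optimised structure has C8-H8 measuring 1.54 Å. The forecast of 1.47 Å for C8-H8 came out 0.07 Å too short, which counts as a hit. I set the pair side by side. H3-C3 at the transition state, 1.54 Å, and C8-H8, 1.54 Å, are about the same. The new bond appears as H3-H8 measuring 1.04 Å at the transition state, and the path closes with H3-H8 measuring 0.76 Å at the product end of the path.

I want a scale for the bonds next. Bond orders are Wiberg bond orders in the IAO basis and charges are IAO charges, at B3LYP-D3(BJ)/def2-SVP. The hydrogens come first. The path starts with H3 with a charge of 0.14 e at the reactant end of the path, and the transition state has H3 with a charge of 0.00 e at the transition state. Its partner starts with H8 with a charge of 0.14 e at the reactant end of the path, and the transition state has H8 with a charge of 0.00 e at the transition state.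

Now the three bonds in play. The transition state shows an H3-H8 bond order of 0.45, an H3-C3 bond order of 0.45 and a C8-H8 bond order of 0.45. The ring carries a C3-C7 bond order of 1.26, a C9-C8 bond order of 1.24 and a C7-C9 bond order of 1.51.

How far has each bond come? H3-H8 stands at 45% of its change in bond order. H3-C3 stands at 52% of its change in bond order. C8-H8 stands at 52% of its change in bond order. C8-H8 and H3-C3 are about equally far along at the transition state. I check the course of the path. The path has a single stage. Along the path C8-H8 and H3-C3 change together. Along the path H3-C3 and H3-H8 change together. One last question remains: where on the path does the saddle sit? On average the three forming and breaking bonds stand at 50% of their change in bond order at the transition state. The blind forecast that the transition state would be central holds: this is a central transition state.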